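`COC(=O)[C:1]1=[CH:7][C@H:5]2C[C@@](C)(OC)[C@@H:4]1[O:6][C:9]2=O`

Start with the drawing. C1 carries the ester group and is double-bonded to C7. C7 is joined to C5, a bridgehead with one hydrogen. C5 also holds the lactone carbonyl carbon C9. C9 is bonded to O6, and O6 is bonded to the other bridgehead, C4. C4 is bonded to C1 and to the ring carbon with a methyl and a methoxy group. A methylene links that quaternary carbon back to C5.

The step as drawn: `COC(=O)[C:1]1=[CH:7][C@H:5]2C[C@@](C)(OC)[C@@H:4]1[O:6][C:9]2=O>>COC(=O)[C:1]1=[CH:4][C@](C)(OC)C[CH:5]=[CH:7]1.O=[C:9]=[O:6]`

As drawn, from left to right, this step is a retro-Diels-Alder loss of carbon dioxide from the bicyclic adduct of a 2-pyrone and an alkene.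

Reading the two sides, C5-C9 and C4-O6 break, and C9 with O6 leaves as carbon dioxide. C1-C4 rises to a double bond, C5-C7 rises to a double bond, O6-C9 rises to a double bond and C7-C1 drops to a single bond.

The forecaster pictured one concerted cyclic motion for the split. It reasoned that the ester group would help spread the radical-like character at the diene ends, and that the opening of the bicyclic frame would help too. The forecaster expected the formation of exceptionally stable carbon dioxide to make the reaction clearly downhill.

Time for energies. The level is ωB97M-V/def2-TZVP//B3LYP-D3(BJ)/def2-SVP in the gas phase and the energies are given in electronic energy, unless something else is named; a barrier is counted from the reactant at its lowest located minimum. For the step as drawn, the calculation finds a 40.5 kcal/mol barrier in electronic energy above the reactant at its lowest located minimum at ωB97M-V/def2-TZVP//B3LYP-D3(BJ)/def2-SVP in the gas phase. The blind forecast of 31.0 kcal/mol for the barrier in electronic energy above the reactant at its lowest located minimum at ωB97M-V/def2-TZVP//B3LYP-D3(BJ)/def2-SVP in the gas phase was 9.5 kcal/mol too low.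

What does the kind of energy do to that figure? Zero-point energy is the vibrational energy a molecule keeps even in its lowest vibrational state. With that term included, the step has a 37.7 kcal/mol barrier in electronic energy with zero-point energy above the reactant at its lowest located minimum at ωB97M-V/def2-TZVP//B3LYP-D3(BJ)/def2-SVP in the gas phase. Enthalpy comes next, with a 38.2 kcal/mol barrier in enthalpy above the reactant at its lowest located minimum at ωB97M-V/def2-TZVP//B3LYP-D3(BJ)/def2-SVP in the gas phase. Free energy brings a 36.9 kcal/mol barrier in free energy (harmonic, 1 atm) above the reactant at its lowest located minimum at ωB97M-V/def2-TZVP//B3LYP-D3(BJ)/def2-SVP in the gas phase. The change of standard state leaves a 36.9 kcal/mol barrier in free energy (harmonic, 1 M) above the reactant at its lowest located minimum at ωB97M-V/def2-TZVP//B3LYP-D3(BJ)/def2-SVP in the gas phase.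

Next question: what do other levels do? With the saddle point and the minima on both sides kept as optimised at B3LYP-D3(BJ)/def2-SVP, the barrier in electronic energy above the reactant at its lowest located minimum in the gas phase comes to 34.3 kcal/mol at B3LYP-D3(BJ)/def2-SVP, 33.4 kcal/mol at B3LYP-D3(BJ)/6-31G(d), 31.3 kcal/mol at B3LYP-D3(BJ)/def2-TZVP, 39.2 kcal/mol at ωB97X-D/def2-TZVP and 40.5 kcal/mol at ωB97M-V/def2-TZVP.

Last, a continuum medium. Here going from the gas phase to the SMD (solvation model based on density) continuum model of acetonitrile at B3LYP-D3(BJ)/def2-SVP, in electronic energy, moves the barrier, counted from the reactant at its lowest located minimum, by 0.2 kcal/mol, which counts as about the same.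

Where does the step lead? The path closes on a reaction energy of -3.1 kcal/mol in electronic energy between the minima at the two ends of the path at ωB97M-V/def2-TZVP//B3LYP-D3(BJ)/def2-SVP in the gas phase. Full separation brings a reaction energy of -1.1 kcal/mol in electronic energy between the separate, relaxed molecules of the two sides at ωB97M-V/def2-TZVP//B3LYP-D3(BJ)/def2-SVP in the gas phase. The blind forecast of -12.0 kcal/mol for the reaction energy in electronic energy between the separate, relaxed molecules of the two sides at ωB97M-V/def2-TZVP//B3LYP-D3(BJ)/def2-SVP in the gas phase was 10.9 kcal/mol too low.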